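The question is how high the barrier of the step `CCC[CH2:7][OH:3].C/[N:4]=[CH:2]/c1ccoc1>>CCC[CH:7]=[O:3].C[NH:4][CH2:2]c1ccoc1` stands and what its transition state looks like. The forecaster could see the structures, the bonds that change, the level and the medium, and it could see no number of the calculation.

As drawn, from left to right, this step is an uncatalysed transfer of two hydrogens from an alcohol to an imine. Partner A is `CCC[CH2:7][OH:3]`, which bears O3, H3, H7 and C7, and partner B is `C/[N:4]=[CH:2]/c1ccoc1`, which bears C2 and N4. In partner A a propyl chain stands on C7, which also carries H7 and O3, and O3 carries H3. In partner B, C2 is double-bonded to N4, a furan ring stands on C2, and a methyl group stands on N4. Two bonds must form, H7-C2 and H3-N4, and two must break, H7-C7 and O3-H3. In the drawing, C7-O3 rises to a double bond and C2-N4 drops to a single bond.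

The forecaster began with the groups. It reasoned that the propyl chain should ease the release of the hydride only modestly. It thought the furan ring would have to give up part of its conjugation with the imine at C2. It expected the methyl group to help N4 accept H3 slightly. The forecaster judged that none of these effects would be large. The forecaster assumed that no metal or Lewis acid would polarise the imine. It reasoned that a hydride moving through a cyclic geometry alongside a shifting proton would carry an intrinsic cost, and it guessed one figure for the barrier.

The forecaster then turned to the position of the transition state. It judged the change from alcohol and imine to aldehyde and amine to be close to thermoneutral, and it concluded that the transition state should sit roughly midway. The forecaster reasoned that the proton should move further ahead than the hydride. It expected O3-H3 to be stretched but still shortish, and it expected H3-N4 to be partially formed. It guessed one length for each of these two bonds.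

The answer starts with the shape of the path. The path runs in one stage, and the calculation locates a transition state with a single imaginary frequency of 908i cm-1.

For the energies, unless something else is named, barriers are counted from the complex of the two partners and given in electronic energy, in the gas phase, at ωB97M-V/def2-TZVP//B3LYP-D3(BJ)/def2-SVP. The step as drawn comes with a reaction energy of 0.4 kcal/mol in electronic energy between the minima at the two ends of the path at ωB97M-V/def2-TZVP//B3LYP-D3(BJ)/def2-SVP in the gas phase. The calculation gives a barrier that comes to 38.8 kcal/mol in electronic energy above the complex of the two partners at ωB97M-V/def2-TZVP//B3LYP-D3(BJ)/def2-SVP in the gas phase. The blind forecast of 36.0 kcal/mol for the barrier in electronic energy above the complex of the two partners at ωB97M-V/def2-TZVP//B3LYP-D3(BJ)/def2-SVP in the gas phase turned out 2.8 kcal/mol too low.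

On the frontier orbitals of the two partners, the gap from the HOMO of partner A to the LUMO of partner B at B3LYP-D3(BJ)/def2-SVP, 6.3 eV, is smaller than the gap from the HOMO of partner B to the LUMO of partner A at B3LYP-D3(BJ)/def2-SVP, 7.7 eV.

The geometry comes next, and the atom to take up is H3, which passes from O3 to N4. The optimised structure has H3-N4 at 1.11 Å at the transition state, on the way to H3-N4 at 1.02 Å at the product end of the path. The blind forecast of 1.30 Å for H3-N4 at the transition state turned out 0.19 Å too long.

The bond that H3 leaves stands in the same structure as O3-H3 at 1.43 Å, against O3-H3 at 0.99 Å at the reactant end of the path. The blind forecast of 1.15 Å for O3-H3 at the transition state turned out 0.28 Å too short.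

The other moving atom is H7, which passes from C7 to C2. Around it the saddle point shows H7-C7 at 1.28 Å and H7-C2 at 1.53 Å. The motion across the saddle point involves both hydrogens. Of the stretching of the four forming and breaking bonds in the imaginary mode, H7-C2 makes up 34%, and of the stretching of the four forming and breaking bonds in the imaginary mode, O3-H3 makes up 29%.

Lengths alone leave open how far each bond has come, and the electronic structure speaks to that. Bond orders are Wiberg bond orders in the IAO basis and charges are IAO charges, at B3LYP-D3(BJ)/def2-SVP. The bond order of H3-N4 at the transition state, 0.65, is larger than that of H7-C2, 0.33, and the bond order of H7-C7 at the transition state, 0.57, is larger than that of O3-H3, 0.25. Between the heavy atoms the saddle point has C7-O3 with a bond order of 1.32 at the transition state and C2-N4 with a bond order of 1.35.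

The charges on the two carbons can be read at both ends of this passage. For the carbinol carbon the calculation sets C7 with a charge of -0.02 e at the reactant end of the path beside C7 with a charge of 0.10 e at the transition state. For the imine carbon it sets C2 with a charge of 0.05 e at the reactant end of the path beside C2 with a charge of 0.01 e at the transition state.

The last question is where the transition state stands on the path. H3-N4 has made 69% of its change in bond order, and O3-H3 has made 70% of its change in bond order. For the two bonds at H7, H7-C2 has made 35% of its change in bond order, and H7-C7 has made 39% of its change in bond order. On average the four forming and breaking bonds stand at 54% of their change in bond order. The blind forecast that the transition state would be central holds: the transition state is central.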